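`[CoH:4]<-1(<-[C-]#[O+])(<-[CH:1](CN(C2S[C@@H](N(N=2)C(=O)C)/C=C/c2occc2)C(C)=O)=[CH2:5]1)(<-[C-]#[O+])<-[P:3](C)(C)C`

The five-membered ring of sulfur, two nitrogens and two carbons stays the same on both sides of the step. Its ring nitrogen keeps an acetyl group, one ring carbon keeps a side chain ending in a furan ring, and the other ring carbon keeps an acetylated amide nitrogen, which a methylene group ties to C1. None of these groups is bonded to Co4, and the change is confined to the atoms around it. The step is drawn here: `[CoH:4]<-1(<-[C-]#[O+])(<-[CH:1](CN(C2S[C@@H](N(N=2)C(=O)C)/C=C/c2occc2)C(C)=O)=[CH2:5]1)(<-[C-]#[O+])<-[P:3](C)(C)C>>[Co:4](<-[C-]#[O+])(<-[C-]#[O+])(<-[P:3](C)(C)C)[C@H:1]([CH3:5])CN(C1S[C@H](/C=C/c2occc2)N(N=1)C(=O)C)C(=O)C`. An arrow shows a ligand atom that lends electrons to the metal, and neighbouring carbons with arrows are held side-on as one unit. Read this way, the left side shows Co4 bonded to H4 and holding C1 and C5 as one alkene unit, and the right side shows C1 as an alkyl carbon singly bonded to Co4, with C5 as its methyl group. The step is a hydride shift from cobalt to the end carbon of a bound alkene. In the starting complex Co4 bears trimethylphosphine and two carbon monoxide ligands, and the same ligands appear on the right side. C5-H4 forms, and Co4-H4 and Co4-C5 pass into an agostic contact. Both energies and geometries rest on the neural network potential OrbMol v2; OrbMol v2 approximates ωB97M-V/def2-TZVPD, and a small network taught at that level on like steps corrected energies and geometries alike. The drawing settles the connections and leaves the geometry open. Does the moved hydrogen part from the metal altogether at the end? Though it is not drawn, at the end H4 and C5 are still held by Co4, an agostic contact. How does the alkene meet the hydrogen it receives? The alkene starts turned across the bond from Co4 to H4 and has not fully lined up at the transition state. Does P3 keep its place on Co4 relative to H4? At the start P3 stands opposite H4 on Co4, and at the end it stands beside H4. Which spin state does the complex take? All three points were treated as singlets. Do rearranged ligand forms enter the picture? Forms with the ligands rearranged were not computed. The atoms Co4, C1, C5 and H4 form the moving unit, and the three points give its shape. At the start Co4-H4 is 1.46 Å, at the transition state 1.49 Å, at the end 1.77 Å. Co4-C5 passes from 2.06 Å through 2.10 Å at the transition state to 2.22 Å. C5-H4 passes from 1.65 Å at the saddle point to 1.16 Å at the end. The alkene bond C1-C5 becomes a single bond in the drawing. At the saddle point C1-C5 comes to 1.41 Å; it is 1.40 Å at the start and 1.50 Å at the end. C1 stays attached to the metal throughout. Co4-C1 is 2.05 Å at the saddle and 1.95 Å at the end. The angle C1-Co4-H4 is 87° in the transition structure, and the angle Co4-H4-C5 measures 83° at the transition state. Barriers are counted from the starting form, in gas-phase electronic energy. The step has an activation barrier of 10.4 kcal/mol. One initial conformer lies behind the barrier. End minus start is 0.2 kcal/mol, too little to call one the lower. Zero-point energy is left out of the electronic energies, while a hydrogen moves in this step. No other reactive group of the molecule was examined. Just this step of the cycle was calculated. The calculation did not choose which carbon ends on cobalt; the drawing set it.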